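A: Start at the reactant end, with every bond as drawn: `N/[CH:9]=[C:6](\N)[C:4](=O)[CH2:5]O`. The carbonyl carbon C4 carries the hydroxymethyl carbon C5 on one side and the alkene carbon C6 on the other. C6 bears an amino group and is double-bonded to C9, which bears the other amino group and one hydrogen.

B: And the product?

A: `N[C@H:9]1[C:4](=O)[C@:6]1(N)[CH2:5]O`. A ring of three carbons, C4, C6 and C9, with the carbonyl oxygen still on C4. The hydroxymethyl group now stands on C6.

B: Then list the changes for me.

A: C4-C9 forms and closes the ring. C5-C6 forms as well. C5-C4 breaks. C6-C9 drops to a single bond. The hydroxymethyl carbon moves from the carbonyl carbon to its neighbour, and the reacting atoms C4, C5, C6 and C9 make up a ring of four atoms at the saddle point.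

B: Three things are open. Does the ring closure go along with the shift of C5, or one after the other? Where on the path is the transition state? How high is it?

A: Two conventions before any number. For the bonds, bond orders are Wiberg bond orders in the IAO basis and charges are IAO charges. For the energies, unless something else is named, an energy here is an electronic energy at B3LYP-D3(BJ)/def2-SVP in the gas phase, and a barrier is counted from the minimum at the reactant end of the path.

B: Take the start of the stretch in which the bonds change. Where do C9 and C4 stand relative to each other there, and how is C5 held?

A: The calculation finds that at 1% of the stretch of the path in which the bonds change the electronic energy at B3LYP-D3(BJ)/def2-SVP in the gas phase is 46.5 kcal/mol above the minimum at the reactant end of the path, with C5-C6 at 2.50 Å (bond order 0.01), C4-C9 at 2.07 Å (0.15), C5-C4 at 1.53 Å (0.94).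

B: Next I want the top. Look at the same three contacts, and above all at C5, which sits between its old partner and its new one.

A: On the location, the transition state lies at 52% of the stretch of the path in which the bonds change. In the optimised saddle-point structure, at 52% of the stretch of the path in which the bonds change the electronic energy at B3LYP-D3(BJ)/def2-SVP in the gas phase is 91.7 kcal/mol above the minimum at the reactant end of the path, with C5-C6 at 2.29 Å (bond order 0.25), C4-C9 at 1.59 Å (0.77), C5-C4 at 1.96 Å (0.42).

B: Now the sequence. Which of the two new bonds changes sooner?

A: Along the path C4-C9 changes before C5-C6.

B: And the breaking bond against the ring closure?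

A: Here along the path C5-C4 lags behind C4-C9.

B: I also want a mark for each bond on the path itself.

A: For the ring closure, C4-C9 is half changed at 29% of the stretch of the path in which the bonds change. For the bond that C5 gives up, C5-C4 is half changed at 48% of that stretch. For the bond that C5 takes on, C5-C6 is half changed at 70% of that stretch.

B: That leaves the height of the climb.

A: The path's own value is a 91.7 kcal/mol barrier in electronic energy above the minimum at the reactant end of the path at B3LYP-D3(BJ)/def2-SVP in the gas phase.

B: Is there a second energy on the same geometries?

A: Yes, the single points yield a 91.0 kcal/mol barrier in electronic energy above the minimum at the reactant end of the path at ωB97M-V/def2-TZVP//B3LYP-D3(BJ)/def2-SVP in the gas phase.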